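What has to change, bond by bond, in the step `CC(C)O[CH2:6][C:8][Cl:1]>>CC(C)O/[CH:6]=[CH:8]\[Cl:1]`, and what barrier does the calculation find for it?

The bond to be made is H6-C8 and the bond to be broken is H6-C6, while C6-C8 rises to a double bond. As drawn, from left to right, this step is a 1,2-shift of hydrogen in a singlet carbene.

The reactant is a neutral open-chain molecule. Its carbene carbon is C8, drawn with two neighbours, C6 and the chlorine Cl1, and with no hydrogen on it. C6 is a methylene carbon: it bears H6, a second hydrogen that carries no label, the carbene carbon C8 and an ether oxygen. That oxygen links C6 to an isopropyl group, whose atoms carry no labels and whose bonds stand outside the change. Of the two hydrogens on C6, H6 is the one that passes to the neighbouring carbon C8; the unnamed hydrogen stays on C6. Cl1 is bonded to C8 on both sides of the reaction, and the oxygen is bonded to C6 on both sides.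

What is new in the product is the C6-C8 double bond and the H6-C8 bond. C8 now bears the former H6 and Cl1, C6 bears the oxygen and the unnamed hydrogen, and as drawn the oxygen and Cl1 stand on the same side of the double bond.

Electronic energies in the gas phase, barriers from the reactant at its lowest located minimum; both levels on geometries from B3LYP-D3(BJ)/def2-SVP. +1.1 kcal/mol: by so much this step's barrier moves from B3LYP/def2-SVP, 3.4 kcal/mol, to B3LYP-D3(BJ)/def2-SVP, 4.5 kcal/mol. Eight of ten of the 117 steps of its class computed alike show a move between 0.0 kcal/mol and +1.3 kcal/mol, with a median of +0.3 kcal/mol: this step lies inside that span. The class's median move, +0.3 kcal/mol, is small: what counts on a next step of this class computed alike is the allowance: the barrier at B3LYP/def2-SVP with the median added came within 1.0 kcal/mol of the barrier at B3LYP-D3(BJ)/def2-SVP in eight of ten or more of these steps. For this step too the sum came within the allowance: 3.7 kcal/mol, 0.8 kcal/mol from its barrier at B3LYP-D3(BJ)/def2-SVP; with nothing added the two barriers lie 1.1 kcal/mol apart; this step is itself among the 117 steps counted.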